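How high is the barrier of the step below, given that one saddle point can be quoted as several different numbers?

The step as drawn is `O=C1CC[N+:8](=[CH2:6])[N-:7]1.C/[CH:5]=[N:4]/C>>C[C@H:5]1[N:7]2C(=O)CC[N:8]2[CH2:6][N:4]1C`. The left partner is a five-membered ring with a carbonyl group. In it, N8 carries the formal positive charge and the methylene carbon C6, and its ring neighbour N7 carries the formal negative charge and is bonded to the carbonyl carbon. In the imine, C5 bears a methyl group and a hydrogen, and N4 bears a methyl group. Two bonds form, C6-N4 and N7-C5. C6-N8 drops to a single bond, and N4-C5 drops to a single bond. As drawn, from left to right, this step is a 1,3-dipolar cycloaddition of an azomethine imine to an imine. The transition state in the calculation is endo.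

Which kind of energy is meant, and from which zero is it counted? How far does each choice move the number?

For the answer, energies are given in electronic energy at ωB97M-V/def2-TZVP//B3LYP-D3(BJ)/def2-SVP in the gas phase, unless something else is named, and a barrier is counted from the separated molecules. On this convention the calculation finds a barrier of 12.1 kcal/mol in electronic energy above the separated molecules at ωB97M-V/def2-TZVP//B3LYP-D3(BJ)/def2-SVP in the gas phase.

What happens once zero-point energy enters? The saddle point then stands at a barrier of 14.3 kcal/mol in electronic energy with zero-point energy above the separated molecules at ωB97M-V/def2-TZVP//B3LYP-D3(BJ)/def2-SVP in the gas phase. The next entry on the ladder is a barrier of 13.4 kcal/mol in enthalpy above the separated molecules at ωB97M-V/def2-TZVP//B3LYP-D3(BJ)/def2-SVP in the gas phase. Free energy comes after it, with a barrier of 27.9 kcal/mol in free energy (harmonic, 1 atm) above the separated molecules at ωB97M-V/def2-TZVP//B3LYP-D3(BJ)/def2-SVP in the gas phase. What does the treatment of low modes do? With that treatment the count comes to a barrier of 27.9 kcal/mol in free energy (low modes after Grimme, 1 atm) above the separated molecules at ωB97M-V/def2-TZVP//B3LYP-D3(BJ)/def2-SVP in the gas phase.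

A standard state is the reference concentration at which each dissolved species enters a free energy, in place of a reference gas pressure. On that footing the saddle point lies at a barrier of 26.0 kcal/mol in free energy (harmonic, 1 M) above the separated molecules at ωB97M-V/def2-TZVP//B3LYP-D3(BJ)/def2-SVP in the gas phase. The low-mode treatment on the same footing leaves a barrier of 26.0 kcal/mol in free energy (low modes after Grimme, 1 M) above the separated molecules at ωB97M-V/def2-TZVP//B3LYP-D3(BJ)/def2-SVP in the gas phase.

Up to here every number starts from the separated molecules. What if the count starts from the complex that the two partners form? The bare saddle point then comes out with a barrier of 20.7 kcal/mol in electronic energy above the complex of the two partners at ωB97M-V/def2-TZVP//B3LYP-D3(BJ)/def2-SVP in the gas phase. The free-energy counterpart is a barrier of 23.8 kcal/mol in free energy (harmonic, 1 M) above the complex of the two partners at ωB97M-V/def2-TZVP//B3LYP-D3(BJ)/def2-SVP in the gas phase. As for the distance between the two zeros, counted from the complex of the two partners the barrier in electronic energy at B3LYP-D3(BJ)/def2-SVP in the gas phase is 11.1 kcal/mol higher than counted from the separated molecules. Keep basis-set superposition in mind: with a double-zeta basis, partners that sit close use each other's basis functions, so the complex and the saddle point both come out a few kcal/mol too low relative to the separated molecules.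

Where does the step lead? The path has a -20.4 kcal/mol reaction energy in electronic energy between the minima at the two ends of the path at B3LYP-D3(BJ)/def2-SVP in the gas phase. The step has a -24.9 kcal/mol reaction energy in electronic energy between the minima at the two ends of the path at ωB97M-V/def2-TZVP//B3LYP-D3(BJ)/def2-SVP in the gas phase.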